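`CC(=O)N(C)c1ccc[n:4][c:1]1[N:2]=[N+:8]=[N-:7]>>CC(=O)N(C)c1ccc[n:4]2[c:1]1[n:2][n:8][n:7]2`

`C[Si](C)(C)Cc1ccc[n:4][c:1]1[N:2]=[N+:8]=[N-:7]>>C[Si](C)(C)Cc1ccc[n:4]2[c:1]1[n:2][n:8][n:7]2`

As drawn, from left to right, either reaction is an azide-tetrazole ring closure.

Both reactions start from a pyridine ring with an azide group on C1, the ring carbon bonded to the ring nitrogen N4. The azide chain runs from C1 through N2 and N8 to the terminal nitrogen N7; as drawn, N8 carries a formal positive charge and N7 a formal negative charge. In both members the new bond N4-N7 forms, and no bond breaks as drawn. C1-N2 gains double-bond character in the same step. The atoms N4, C1, N2, N8 and N7 make up the new five-membered ring. The one group that is changed stands on the ring carbon next to C1, on the side away from N4, two ring bonds from N4. In the acetyl(methyl)amino member that carbon carries a nitrogen bearing a methyl group and an acetyl group. In the (trimethylsilyl)methyl member it carries a methylene group bonded to a silicon atom with three methyl groups. Each product keeps its group at that ring carbon and is a bicycle in which the six-membered ring and a tetrazole ring share the atoms C1 and N4.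

No lower barrier is named where the two lie within 1.0 kcal/mol; no structure is optimised anew for the other kind of energy: geometries and harmonic frequencies are those of B3LYP-D3(BJ)/def2-SVP; both members' barriers are counted from the reactant at its lowest located minimum; all barriers here come from one level, B3LYP-D3(BJ)/def2-SVP, in the gas phase; the free energies are for 298.15 K, each molecule taken as an ideal gas at 1 atm. In electronic energy the barrier is 21.1 kcal/mol for the acetyl(methyl)amino member and 20.0 kcal/mol for the (trimethylsilyl)methyl member; the gap is 1.1 kcal/mol, and the lower barrier is the (trimethylsilyl)methyl member's. The barriers in free energy are 22.4 kcal/mol for the acetyl(methyl)amino member and 20.3 kcal/mol for the (trimethylsilyl)methyl member: the two lie 2.1 kcal/mol apart, and the (trimethylsilyl)methyl member has the lower barrier. The barriers move by +1.3 kcal/mol for the acetyl(methyl)amino member and by +0.3 kcal/mol for the (trimethylsilyl)methyl member between electronic energy and free energy: the gap (the (trimethylsilyl)methyl member's barrier less the acetyl(methyl)amino member's) goes from -1.1 kcal/mol to -2.1 kcal/mol and so moves by 1.0 kcal/mol. Over 424 counted pairs, made of 368 reactions of this class, a single barrier moves by a median of 0.3 kcal/mol, the gap of a pair by a median of 0.1 kcal/mol, signs left aside; eight of ten gaps stay within 0.3 kcal/mol; where the gap is called in electronic energy, in 82 pairs, the order holds in free energy in 79, turns in none and is too close to call in 3; this pair is one of those counted. Turning to a further pair of the class, the gap in electronic energy carries over to free energy as it is, within 0.3 kcal/mol in eight cases of ten; the barriers themselves move at least twice as far: 0.3 kcal/mol in the median against 0.1 kcal/mol; how true the harmonic treatment is lies outside these numbers. With 1.0 kcal/mol, the move of this pair's gap lies beyond the allowance of 0.3 kcal/mol; and the order stands: the lower barrier is the (trimethylsilyl)methyl member's in electronic energy and in free energy.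

How often such an estimate holds was counted on some computed cases of the class; for further cases it may hold less often.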